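`c1c2c(cc(c1OC)Cl)c(=O)c(c([nH]2)C)[C:3](CCCCC)=[CH2:5].[C:1](C)(C)C`

How far apart do C5 and C1 stand at the transition state of this step? Let us put the step on the board: `c1c2c(cc(c1OC)Cl)c(=O)c(c([nH]2)C)[C:3](CCCCC)=[CH2:5].[C:1](C)(C)C>>[C:3]([CH2:5][C:1](C)(C)C)(c1c(=O)c2cc(c(cc2[nH]c1C)OC)Cl)CCCCC`. The drawing shows an attack of a carbon radical on the methylene end of a vinyl arene.

We read the structures carefully. C5 is a methylene carbon carrying two hydrogens, and it is doubly bonded to C3. C3 carries a pentyl chain and a carbon of a six-membered ring. That ring also holds a nitrogen bearing hydrogen, a carbon bearing a methyl group and a carbonyl group, and it is fused to a benzene ring with a chlorine and a methoxy group on it. C1 is the radical carbon of the other partner, and it bears three methyl groups. Between the two sides, C5-C1 forms and C5-C3 drops to a single bond. In the product, C3 is the radical carbon.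

Our questions are on the board now. How long is the forming bond at the transition state? How has the length of the double bond changed there? How large is the barrier, and where does the step finish?

We take the double bond as our reference, and the computation returns C5-C3 at 1.33 Å in the path's first minimum. Next we write a C5-C1 distance of 2.25 Å at the transition state, beside C5-C3 of length 1.36 Å at the saddle point. For the radical on the right of the arrow, we write a C5-C1 distance of 1.56 Å in the path's last minimum, beside a C5-C3 distance of 1.49 Å in the path's last minimum.

Now we turn to the energies. The origin of both geometries and energies is OrbMol v2 (a neural network potential). For everything that comes next, values are gas-phase electronic energy, counted from the complex of both partners. How high is the climb? This addition has a barrier that comes to 4.4 kcal/mol. And where does the step finish? The calculation places it at a reaction energy of -23.8 kcal/mol between the path's two minima. The barrier starts from a single conformer and arrangement of the partners, and a lower one may exist. The potential was trained to match ωB97M-V with def2-TZVPD.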